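In the reactant of `COC(OC)[C@@H]1C[C@@H:7]2[CH:2]=[CH:6][C@H:4]1[N:1]=[N:3]2>>COC(OC)[C@@H]1C[CH:7]=[CH:2][CH:6]=[CH:4]1.[N:3]#[N:1]`, a dimethoxymethyl group stands on the ring carbon bonded to C4, and a methylene group stands on C7. The step drawn here, read from left to right, is a retro-Diels-Alder loss of dinitrogen from the bicyclic adduct of an azine and an alkene. The reactant `COC(OC)[C@@H]1C[C@@H:7]2[CH:2]=[CH:6][C@H:4]1[N:1]=[N:3]2` is a bicycle in which two bridgehead carbons are joined by three bridges of two atoms each. C7 and C4 are these bridgeheads, and each carries one hydrogen. In the first bridge, N3 is bonded to C7 and N1 to C4, with a double bond between the two nitrogens. In the second bridge, C2 is bonded to C7 and C6 to C4, with a carbon-carbon double bond between C2 and C6. The third bridge consists of the methylene group and the carbon bearing the dimethoxymethyl group. The product side holds two separate molecules. One is dinitrogen, `[N:3]#[N:1]`, made up of N3 and N1. The other is `COC(OC)[C@H]1[CH:4]=[CH:6][CH:2]=[CH:7]C1`, a cyclohexadiene with a ring of six carbons. C7-N3 and N1-C4 break, and no new bond joins two atoms that stood apart in the reactant. N3-N1 rises to a triple bond. C7-C2 and C4-C6 each rise to a double bond, and C6-C2 drops to a single bond. The energies are electronic, in the gas phase; the two levels differ in how the energy is computed, not in the structures: the geometries are those of B3LYP-D3(BJ)/def2-SVP; by reaction energy is meant the difference between the separate, relaxed molecules of the two sides. This step's reaction energy reads -38.9 kcal/mol at B3LYP/def2-SVP and -33.9 kcal/mol at B3LYP-D3(BJ)/def2-SVP: a shift of +5.0 kcal/mol. Over 538 counted steps of this class, the median shift is +5.4 kcal/mol and eight of ten fall between +4.8 kcal/mol and +5.9 kcal/mol; this step, one of those counted, lies inside that span. As to a further step of the class, its reaction energy at B3LYP/def2-SVP plus 5.4 kcal/mol stands for the one at B3LYP-D3(BJ)/def2-SVP, give or take 0.6 kcal/mol, as far as that span reaches from the median; such a margin covers the move from one level to the other and says nothing of the error left at the second. For this step the rule yields -38.9 kcal/mol plus 5.4 kcal/mol, that is -33.5 kcal/mol; at B3LYP-D3(BJ)/def2-SVP the calculation gives -33.9 kcal/mol; the difference, 0.4 kcal/mol, is inside the margin.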